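Two separate molecules stand at the reactant end of the path. `CC(=O)[N-:2][N+:9](C)=[CH2:1]` is a chain of C1, N9 and N2 with a formal positive charge on N9 and a formal negative charge on N2. The methylene carbon C1 is joined to N9 by a double bond, N9 also carries a methyl group, and N2 carries an acetyl group. `CC(=O)O[CH:5]=[CH2:6]` is an acetate ester of a two-carbon unit: the ester oxygen sits on C5, and C5 is joined by a double bond to the methylene carbon C6.

The product, `CC(=O)O[C@H:5]1[CH2:6][CH2:1][N:9](C)[N:2]1C(C)=O`, is a saturated ring of five atoms with two adjacent nitrogens and no formal charges. Its ring atoms, in order, are C5, N2, N9, C1 and C6. The methyl group on N9, the acetyl group on N2 and the acetate on C5 all stay in place. Reading the two ends side by side, two bonds must form: C1-C6 and N2-C5. C1-N9 drops to a single bond, and C6-C5 drops to a single bond as well.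

Three questions are open. How high is the barrier on the way to the ring? Where on the path does the transition state lie? Do the two new bonds change together or one after the other?

Following the path calls for energies and bond orders, and each has its convention. Unless something else is named, an energy here is an electronic energy at B3LYP-D3(BJ)/def2-SVP in the gas phase, and a barrier is counted from the complex of the two partners. By bond order is meant the Wiberg bond order in the IAO basis.

The atoms to watch are the two pairs that end up bonded, C1 with C6 and N2 with C5. On the climb, at 24% of the stretch of the path in which the bonds change the electronic energy at B3LYP-D3(BJ)/def2-SVP in the gas phase is 5.8 kcal/mol above the complex of the two partners, with C1-C6 at 2.57 Å (bond order 0.12), N2-C5 at 2.47 Å (0.11).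

The saddle point is the next place to look at, and the shape of this transition state is exo. Its position comes straight from the path: the transition state lies at 44% of the stretch of the path in which the bonds change. For this structure, judged by how far the bond changes have come, the transition state is early. The calculation puts the climb to the saddle point at a barrier of 8.9 kcal/mol in electronic energy above the complex of the two partners at B3LYP-D3(BJ)/def2-SVP in the gas phase, and beside it stands a barrier of 12.3 kcal/mol in electronic energy above the complex of the two partners at ωB97M-V/def2-TZVP//B3LYP-D3(BJ)/def2-SVP in the gas phase.

Beyond the saddle point, attention turns to each new bond taken alone. C1-C6 is half changed at 51% of the stretch of the path in which the bonds change, and N2-C5 is half changed at 64% of that stretch. Does the path show one stage or two? In the calculation, along the path the bonds change in one stage.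

The remaining place to look lies toward the product end, with the same two pairs of atoms and the ring taking shape. There, at 76% of the stretch of the path in which the bonds change the electronic energy at B3LYP-D3(BJ)/def2-SVP in the gas phase is 10.0 kcal/mol below the complex of the two partners, with C1-C6 at 1.64 Å (bond order 0.90), N2-C5 at 1.98 Å (0.62).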